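`CC(=O)OCc1cc(C)[c:2]([N:7]=[N+:9]=[N-:8])[n:5]c1`

Student: How high is the barrier for this azide closing onto its ring nitrogen, and does one number answer that?

Tutor: Let us begin with the groups around the reacting atoms. C2 carries the azide group through N7, with N9 in the middle and N8 at the end. N5 is the ring nitrogen beside C2. The ring carbon on the other side of C2 carries a methyl group, and an ester-bearing methylene group stands further round the ring. The step as drawn is `CC(=O)OCc1cc(C)[c:2]([N:7]=[N+:9]=[N-:8])[n:5]c1>>CC(=O)OCc1cc(C)[c:2]2[n:5](c1)[n:8][n:9][n:7]2`. The new bond N5-N8 closes a ring. The product as drawn holds a five-membered ring fused to a six-membered ring. The step drawn here, read from left to right, is an azide-tetrazole ring closure.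

From the structures one would expect the azide to bend considerably at N9. The forecaster reasoned that the new bond would form between two electron-rich nitrogens. The forecaster judged that the effects of the two substituents would largely cancel. The forecaster argued that the new ring and the loss of the high-energy azide should favour the product. It reasoned that the six-membered ring would give up some of its own character and that the gas phase would lack polar stabilization.

Now for numbers, and one convention for all that comes: unless the sentence names something else, read every energy as electronic energy at ωB97M-V/def2-TZVP on geometries from B3LYP-D3(BJ)/def2-SVP in the gas phase and every barrier as measured from the reactant at its lowest located minimum. The climb to the saddle point comes out as a 19.6 kcal/mol barrier above the reactant at its lowest located minimum, in electronic energy at ωB97M-V/def2-TZVP//B3LYP-D3(BJ)/def2-SVP in the gas phase. The blind forecast of 23.0 kcal/mol for the barrier in electronic energy above the reactant at its lowest located minimum at ωB97M-V/def2-TZVP//B3LYP-D3(BJ)/def2-SVP in the gas phase proved 3.4 kcal/mol too high.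

So that is one number, and your second question remains. Four other methods can be set beside it. Keeping the structures of the saddle point and of the minima on both sides as B3LYP-D3(BJ)/def2-SVP gave them, the barrier in electronic energy above the reactant at its lowest located minimum in the gas phase is 19.9 kcal/mol at B3LYP-D3(BJ)/def2-SVP, 23.0 kcal/mol at M06-2X/def2-TZVP, 19.4 kcal/mol at PBE0-D3(BJ)/def2-TZVP, 20.4 kcal/mol at ωB97X-D/6-311+G(d,p) and 19.6 kcal/mol at ωB97M-V/def2-TZVP. Each can also be read against the method that supplied the geometries. With B3LYP-D3(BJ)/def2-SVP as the reference, M06-2X/def2-TZVP//B3LYP-D3(BJ)/def2-SVP gives a barrier, counted from the reactant at its lowest located minimum, that is 3.1 kcal/mol higher, in electronic energy in the gas phase. With B3LYP-D3(BJ)/def2-SVP as the reference, PBE0-D3(BJ)/def2-TZVP//B3LYP-D3(BJ)/def2-SVP moves the barrier, counted from the reactant at its lowest located minimum, by no more than 0.5 kcal/mol, in electronic energy in the gas phase: the two values count as about the same. With B3LYP-D3(BJ)/def2-SVP as the reference, ωB97X-D/6-311+G(d,p)//B3LYP-D3(BJ)/def2-SVP moves the barrier, counted from the reactant at its lowest located minimum, by no more than 0.5 kcal/mol, in electronic energy in the gas phase: the two values count as about the same.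

Last come the continuum models of solvent. The barrier, counted from the reactant at its lowest located minimum, falls by 1.1 kcal/mol on the way from the gas phase into a conductor-like polarizable continuum model of acetonitrile, at B3LYP-D3(BJ)/def2-SVP, in electronic energy. The barrier, counted from the reactant at its lowest located minimum, falls by 1.8 kcal/mol on the way from the gas phase into the SMD (solvation model based on density) continuum model of acetonitrile, at B3LYP-D3(BJ)/def2-SVP, in electronic energy. The barrier, counted from the reactant at its lowest located minimum, moves by 0.5 kcal/mol on the way from the gas phase into a conductor-like polarizable continuum model of toluene, at B3LYP-D3(BJ)/def2-SVP, in electronic energy: the two values count as about the same. The barrier, counted from the reactant at its lowest located minimum, falls by 1.2 kcal/mol on the way from the gas phase into the SMD (solvation model based on density) continuum model of toluene, at B3LYP-D3(BJ)/def2-SVP, in electronic energy.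

Where does the step lead? The path ends with a reaction energy of -5.4 kcal/mol between the minima at the two ends of the path, in electronic energy at ωB97M-V/def2-TZVP//B3LYP-D3(BJ)/def2-SVP in the gas phase. The two species have a reaction energy of -5.4 kcal/mol between the reactant and the product, each at its lowest located minimum, in electronic energy at ωB97M-V/def2-TZVP//B3LYP-D3(BJ)/def2-SVP in the gas phase. The same path has a reaction energy of 0.5 kcal/mol between the minima at the two ends of the path, in electronic energy at B3LYP-D3(BJ)/def2-SVP in the gas phase. The blind forecast of -5.0 kcal/mol for the reaction energy in electronic energy between the reactant and the product, each at its lowest located minimum at ωB97M-V/def2-TZVP//B3LYP-D3(BJ)/def2-SVP in the gas phase proved 0.4 kcal/mol too high, which counts as a hit.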